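Start with what is on the page: `COC[C:8]#[N+:4][CH2-:7].[CH2:9]=[O:5]>>COC[C:8]1=[N:4][CH2:7][O:5][CH2:9]1`. The first partner, `[CH2-:7][N+:4]#[C:8]COC`, is a chain of three reacting atoms, C8, N4 and C7. N4 sits in the middle and carries the formal plus charge, and C7 at one end carries the formal minus charge. C7 has two hydrogens on it and no other group. C8 at the other end is drawn with a triple bond to N4 and carries the substituent, a methylene group with a methoxy group on it, so an ether oxygen sits two bonds from C8. The second partner, `[CH2:9]=[O:5]`, has a double bond between C9 and O5, and C9 carries two hydrogens and no other group.

The product, `COC[C:8]1=[N:4][CH2:7][O:5][CH2:9]1`, is a five-membered ring with one nitrogen and one oxygen in it. In the ring as drawn, N4 sits between C8 and C7, and O5 between C7 and C9. The double bond of the ring lies between C8 and N4. The side chain with the ether oxygen stands on the ring unchanged. Two bonds form, C8-C9 and C7-O5, and C9-O5 drops to a single bond. Each end of the three-atom chain gets a new neighbour: C8 takes the carbon of the carbonyl group, C7 takes its oxygen.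

The step drawn here, read from left to right, is a 1,3-dipolar cycloaddition of a nitrile ylide to a carbonyl group.

Now the path itself. Here the level is B3LYP-D3(BJ)/def2-SVP in the gas phase, energies are told in electronic energy and a barrier is measured from the complex of the two partners, save where something else is named. By bond order is meant the Wiberg bond order in the IAO basis. Along the path the bonds change in one stage.

The atoms to look at are C8 and C9 on one side, C7 and O5 on the other. 3% into the stretch of the path in which the bonds change, the electronic energy at B3LYP-D3(BJ)/def2-SVP in the gas phase stands at 0.9 kcal/mol above the complex of the two partners; C8-C9 is 2.46 Å long (bond order 0.16), C7-O5 is 2.81 Å long (0.06).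

Where does the transition state lie? 38% of the stretch of the path in which the bonds change lies before the transition state. The two forming bonds have made 24% of their change in bond order at the transition state, on average: by that measure (under 40% early, over 60% late) it is early; where it lies on the way, in per cent of the stretch, is another measure.

How high is the top of the path? The calculation gives a barrier of 3.0 kcal/mol in electronic energy above the complex of the two partners at B3LYP-D3(BJ)/def2-SVP in the gas phase. Beside it the calculation places a barrier of 3.6 kcal/mol in electronic energy above the complex of the two partners at ωB97M-V/def2-TZVP//B3LYP-D3(BJ)/def2-SVP in the gas phase.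

What do C8-C9 and C7-O5 look like on the far side of the top? 75% into the stretch of the path in which the bonds change, the electronic energy at B3LYP-D3(BJ)/def2-SVP in the gas phase stands at 15.1 kcal/mol below the complex of the two partners; C8-C9 is 1.70 Å long (bond order 0.86), C7-O5 is 1.99 Å long (0.59). From the point at 75% of that stretch the energy has 36.7 kcal/mol yet to fall to the minimum at the product end of the path. The calculation assigns the step a reaction energy of -51.8 kcal/mol in electronic energy between the minima at the two ends of the path at B3LYP-D3(BJ)/def2-SVP in the gas phase. For steps of this kind the more reliable ωB97M-V/def2-TZVP puts the reaction energy about 7 kcal/mol lower than B3LYP-D3(BJ)/def2-SVP does, which would make it about -59 kcal/mol for this step.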